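What happens, bond by bond, in the step `CC(=O)OC[C:7]#[N+:9][CH-:1][C:3](C)=[CH2:4]>>CC(=O)OC[C:7]1=[N:9][CH:1]=[C:3](C)[CH2:4]1`, and what does it cost?

C7-C4 forms, and no bond breaks. C1-C3 rises to a double bond, C3-C4 drops to a single bond and C7-N9 drops from a triple to a double bond, all in the same step. C7 carries the acetoxymethyl group, C3 carries a methyl group, C1 carries one hydrogen, and C4 is a methylene end. As drawn, N9 has a formal positive charge and C1 a formal negative charge. C4 stands three bonds from N9 along the chain through C1 and C3, and C7 is bonded to N9, so joining C7 to C4 closes a ring. The product `CC(=O)OCC1=NC=C(C)C1` holds a five-membered ring and carries no formal charges. As drawn, from left to right, this step is a 1,5-electrocyclisation of a C-vinyl nitrile ylide.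

Several questions are open. How long is C7-C4 at the transition state, and how far has it come? What has happened to the bonds along the chain at that point? Does the charge change at either end of the new bond?

Charges are IAO charges and bond orders are Wiberg bond orders in the IAO basis, at B3LYP-D3(BJ)/def2-SVP. The optimised saddle point has C7-C4 measuring 2.45 Å at the transition state, and the path ends with C7-C4 measuring 1.51 Å at the product end of the path. C7-C4 has covered 24% of the way to its product bond order at the transition state. Along the chain, the calculation finds C1-C3 with a bond order of 1.29, C3-C4 with a bond order of 1.57 and C1-N9 with a bond order of 1.43. The transition state is early, and the path has a single stage.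

Now the two ends of the new bond. The first end appears as C7 with a charge of -0.06 e at the reactant end of the path and C7 with a charge of 0.01 e at the transition state. The second end appears as C4 with a charge of -0.31 e at the reactant end of the path and C4 with a charge of -0.32 e at the transition state.

How high is the climb to the saddle point, and where does the step end? For both answers, the level here is ωB97M-V/def2-TZVP//B3LYP-D3(BJ)/def2-SVP in the gas phase and the kind of energy electronic energy, save where another is named; a barrier is measured from the minimum at the reactant end of the path. The calculation gives a barrier above the minimum at the reactant end of the path, in electronic energy at ωB97M-V/def2-TZVP//B3LYP-D3(BJ)/def2-SVP in the gas phase that comes to 11.0 kcal/mol. The step ends with a -47.7 kcal/mol reaction energy between the minima at the two ends of the path, in electronic energy at ωB97M-V/def2-TZVP//B3LYP-D3(BJ)/def2-SVP in the gas phase.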